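`COC(=O)CC[C:6](=[O:5])[CH2:4][SiH3:3]>>COC(=O)CC[C:6]([O:5][SiH3:3])=[CH2:4]`

`C1COC(C[C:6](=[O:5])[CH2:4][SiH3:3])O1>>C1COC(C[C:6]([O:5][SiH3:3])=[CH2:4])O1`

Read from left to right, both reactions drawn here are of one class: each is a 1,3-shift of a silyl group from carbon to oxygen.

The single change between the two structures is one group on the methylene carbon bonded to C6: the (methoxycarbonyl)methyl member carries a (methoxycarbonyl)methyl group there, and the 1,3-dioxolan-2-yl member carries a 1,3-dioxolan-2-yl group. Each reactant is a ketone, with C6 as the carbonyl carbon and O5 as its oxygen. On the other side of C6 stands C4, a methylene carbon that bears the silyl group through Si3. The (methoxycarbonyl)methyl member ends in a methyl ester, and two methylene carbons separate C6 from the ester carbonyl. The 1,3-dioxolan-2-yl group is a five-membered ring with two oxygens, joined through the ring carbon that lies between them. In both reactions, Si3-O5 forms and Si3-C4 breaks, while C4-C6 rises to a double bond and C6-O5 drops to a single bond. The carbon that carries the changed group takes part in none of these bond changes, so the group stands one atom away from C6. Each product is a silyl enol ether with a terminal methylene at C4, and the ester of the one and the ring of the other are untouched.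

The energies in both media rest on the geometries optimised in the gas phase; electronic energy and the level B3LYP-D3(BJ)/def2-SVP hold for every barrier here; the two barriers have one kind of zero: the reactant at its lowest located minimum; two barriers that lie 1.0 kcal/mol or less apart count as too close to call. The barriers in the gas phase are 32.2 kcal/mol for the (methoxycarbonyl)methyl member and 33.7 kcal/mol for the 1,3-dioxolan-2-yl member; between the two lies a gap of 1.5 kcal/mol, the (methoxycarbonyl)methyl member being the lower. The (methoxycarbonyl)methyl member's barrier stands at 32.0 kcal/mol and the 1,3-dioxolan-2-yl member's at 33.6 kcal/mol in a conductor-like polarizable continuum model of acetonitrile; the gap is 1.6 kcal/mol, and the lower barrier is the (methoxycarbonyl)methyl member's. Set against the gas phase, the conductor-like model of acetonitrile moves the (methoxycarbonyl)methyl member's barrier by -0.2 kcal/mol and the 1,3-dioxolan-2-yl member's by -0.1 kcal/mol; the gap, the 1,3-dioxolan-2-yl member's barrier less the (methoxycarbonyl)methyl member's, goes from +1.5 kcal/mol to +1.6 kcal/mol: a move of 0.1 kcal/mol. Across 196 counted pairs of 185 reactions in this class, the same change of medium moves a barrier by 0.8 kcal/mol in the median and a pair's gap by 0.5 kcal/mol, sizes without sign; eight of ten gaps move by 0.9 kcal/mol or less; counted over the 127 pairs whose gap is called in the gas phase: the same order in the conductor-like model of acetonitrile in 114, the other order in none, too close to call in 13; the count holds this pair too. For a further pair of this class, the gap in the conductor-like model of acetonitrile is usually found within 0.9 kcal/mol of the gap in the gas phase; the barriers themselves move somewhat further: 0.8 kcal/mol in the median against 0.5 kcal/mol, less than twice as far; these numbers are on the change of medium alone, not on how true the continuum model is. This pair's gap moves by 0.1 kcal/mol, within the 0.9 kcal/mol that eight of ten keep; and the order stands: the lower barrier is the (methoxycarbonyl)methyl member's in the gas phase and in the conductor-like model of acetonitrile.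

How often such an estimate holds was counted on some computed cases of the class; for further cases it may hold less often.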